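Student: Take me through this step: which bonds change, and how high is the way over?

Tutor: Two bonds have to be made in `Fc1cccc([C:7]#[N+:5][S-:8])c1.CS[CH:6]=[CH2:4]>>CS[C@@H:6]1[C:7](c2cccc(F)c2)=[N:5][S:8][CH2:4]1`: C7-C6 forms, and S8-C4 forms. Two drawn bonds also change: C6-C4 drops to a single bond, and C7-N5, a triple bond on the left, stands as a double bond on the right. As drawn, from left to right, this step is a 1,3-dipolar cycloaddition of a nitrile sulfide to an alkene.

Now read the two partners. In the nitrile sulfide, C7 carries the fluorinated benzene ring, and the chain runs from C7 through N5 to S8, with the formal positive charge on N5 and the formal negative charge on S8. In the alkene, C6 carries the methylthio group and C4 is the methylene end. Count the atoms that take part: C7, N5 and S8 from the nitrile sulfide, C6 and C4 from the alkene. In the drawing, the methyl group on the sulfur of the alkene and the fluorine on the benzene ring carry no label, and no bond to them changes. The product carries a five-membered ring. Inside that ring, N5 stays between C7 and S8, and the fluorinated benzene ring stays on C7.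

Three questions stay open when you have only the drawings. We take them in turn as we walk from the reactant end to the product end. Two conventions apply from here on. Energies are given in electronic energy at B3LYP-D3(BJ)/def2-SVP in the gas phase, unless something else is named, and a barrier is counted from the complex of the two partners. By bond order is meant the Wiberg bond order in the IAO basis, by charge the IAO charge.

Start with the pairs C7 and C6, S8 and C4. 1% into the stretch of the path in which the bonds change, the electronic energy at B3LYP-D3(BJ)/def2-SVP in the gas phase stands at 9.1 kcal/mol above the complex of the two partners; C7-C6 is 2.75 Å long (bond order 0.04), S8-C4 is 3.02 Å long (0.07).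

Where does the transition state lie? The transition state lies at 42% of the stretch of the path in which the bonds change, and judged by how far the bond changes have come, the transition state is early.

How high is it? The calculation gives a 15.2 kcal/mol barrier in electronic energy above the complex of the two partners at B3LYP-D3(BJ)/def2-SVP in the gas phase, beside a 17.9 kcal/mol barrier in electronic energy above the complex of the two partners at ωB97M-V/def2-TZVP//B3LYP-D3(BJ)/def2-SVP in the gas phase.

Do C7-C6 and S8-C4 change together or one after the other? At the transition state, S8-C4 and C7-C6 are about equally far along. C7-C6 reaches half of its change at 55% of the stretch of the path in which the bonds change, and S8-C4 reaches half of its change at 55% of that stretch. Along the path the bonds change in one stage.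

Now look again at C7-C6 and S8-C4. 50% into the stretch of the path in which the bonds change, the electronic energy at B3LYP-D3(BJ)/def2-SVP in the gas phase stands at 14.4 kcal/mol above the complex of the two partners; C7-C6 is 2.18 Å long (bond order 0.40), S8-C4 is 2.58 Å long (0.40).

At 50% of that stretch the path is not yet at its end: the energy there lies 49.8 kcal/mol above the minimum at the product end of the path. The step has a reaction energy in electronic energy between the minima at the two ends of the path at B3LYP-D3(BJ)/def2-SVP in the gas phase that comes to -35.4 kcal/mol. With the geometries unchanged, a better level, ωB97M-V/def2-TZVP, gives this step a reaction energy of -44.5 kcal/mol.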